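Let us start with what is on the board. In `[CH2:5]=[CH:4][C:1](=[O:7])c1ccco1` the carbon C1 carries a furan ring and a double bond to O7, and on its other side it is joined to C4, the inner carbon of a vinyl group whose methylene end is C5. So the four atoms O7, C1, C4 and C5 stand in a row, with the furan ring on C1. In `[CH:6]1=[CH:9]CC1` the double bond C6-C9 lies inside a four-membered ring, and each of its carbons is joined to one of the ring's two methylene carbons.

Now we write the change: `c1coc([C:1]([CH:4]=[CH2:5])=[O:7])c1.C1C[CH:6]=[CH:9]1>>c1coc([C:1]2=[CH:4][CH2:5][C@H:9]3CC[C@H:6]3[O:7]2)c1`. C5-C9 forms and O7-C6 forms. C9-C6 drops to a single bond, C5-C4 drops to a single bond, C1-O7 drops to a single bond, and C4-C1 rises to a double bond. The reacting atoms form a ring of six atoms. The four-membered ring stays on as a fused neighbour. The furan ring ends up on C1, next to O7 in the new ring.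

Where is the fork, then? Both paths make and break the very same bonds, and they lead to the same drawn product. They go by two names, exo and endo.

The forecaster pictured the two methylene carbons of the four-membered ring lying near C1 and C4 on the endo approach. On the exo approach they would point away, and only the hydrogens on C6 and C9 would face the four-atom row. The forecaster thought that the compact O7 end would keep the cost of the endo arrangement low. The forecaster argued that the endo arrangement would gain an extra interaction, and that the exo path would gain nothing else. The forecaster expected that the endo path would have the lower barrier, and it guessed a figure for the gap between the two.

For the energies that come next, energies are given in electronic energy at ωB97M-V/def2-TZVP//B3LYP-D3(BJ)/def2-SVP in the gas phase, unless something else is named, and a barrier is counted from the separated molecules. Barriers first: the blind forecast that the endo path would have the lower barrier holds: the barrier in electronic energy above the separated molecules at ωB97M-V/def2-TZVP//B3LYP-D3(BJ)/def2-SVP in the gas phase on the exo path, 20.3 kcal/mol, is higher than that on the endo path, 19.0 kcal/mol. As for the size of the gap, the blind forecast of 1.5 kcal/mol for the gap by which the endo path would lie below the other, both barriers taken in electronic energy above the separated molecules at ωB97M-V/def2-TZVP//B3LYP-D3(BJ)/def2-SVP in the gas phase, came out 0.2 kcal/mol too large, which counts as a hit.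

The endo path is favoured over the exo path, of the paths computed: the barrier in electronic energy above the separated molecules at ωB97M-V/def2-TZVP//B3LYP-D3(BJ)/def2-SVP in the gas phase of the endo path lies 1.3 kcal/mol below that of the exo path.

Let us look inside the two saddle points, with a word on the yardstick to begin: the bond orders are of Wiberg's kind, in the IAO basis and the charges are IAO charges, at B3LYP-D3(BJ)/def2-SVP. Where do the two structures stand along their paths? The transition state is early in both paths.

Now the two new bonds on the exo side. At the exo transition state, C5-C9 is further along than O7-C6, with a synchronicity of 0.79 at the exo transition state.

Turning to the endo side, C5-C9 is further along than O7-C6 at the endo transition state, with a synchronicity of 0.74 at the endo transition state.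

What of the progress of the forming bonds and the charges on the four atoms that join up? The two paths are about the same in the mean share of their change in bond order that the two forming bonds have made, the charge on C5, the charge on O7, the charge on C9 and the charge on C6, all at the transition state.

We move on to the far end of each path, where the same drawn product stands. The reaction energy in electronic energy between the separate, relaxed molecules of the two sides at ωB97M-V/def2-TZVP//B3LYP-D3(BJ)/def2-SVP in the gas phase on the exo path, -34.6 kcal/mol, and that on the endo path, -34.7 kcal/mol, are about the same.

One more pair of barriers goes on the board: the barrier in electronic energy above the separated molecules at B3LYP-D3(BJ)/def2-SVP in the gas phase on the exo path, 14.2 kcal/mol, and that on the endo path, 13.4 kcal/mol, are about the same.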